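`O=C/[CH:6]=[CH:4]/[O:8][CH2:9][CH:1]=[CH2:7]`

I start with the ring. Six atoms carry all the change: C6, C4, O8, C9, C1, C7. In the reactant `O=C/[CH:6]=[CH:4]/[O:8][CH2:9][CH:1]=[CH2:7]` five bonds already link them in a chain, from C6 through C4, O8, C9 and C1 to C7. The two ends, C6 and C7, are still apart.

I go round the ring bond by bond. C6-C7 forms. O8-C9 breaks. C4-O8 rises to a double bond, and a new aldehyde appears. C9-C1 rises to a double bond. C6-C4 drops to a single bond. C1-C7 drops to a single bond. The product is `O=C[C@H:6]([CH2:7][CH:1]=[CH2:9])[CH:4]=[O:8]`. C6 now bears two formyl groups and the allyl chain, attached through C7. One molecule goes in, one molecule comes out. At the saddle point the six reacting atoms form a boat ring, with the original formyl group on C6 turned s-trans to the reacting C6-C4 double bond.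

Now the questions. How high is the climb? And which number do I mean when I say "the barrier"? What does each kind of energy do to it? Does the starting point of the count matter here?

I fix the convention before any number: barriers are counted from the reactant at its lowest located minimum; unless something else is named they are given in electronic energy, in the gas phase, at ωB97M-V/def2-TZVP//B3LYP-D3(BJ)/def2-SVP.

For the bare saddle point, I take from the calculation a barrier of 37.7 kcal/mol in electronic energy above the reactant at its lowest located minimum at ωB97M-V/def2-TZVP//B3LYP-D3(BJ)/def2-SVP in the gas phase. That is my reference.

The starting point next. The path itself ends in a minimum on the reactant side. The computed value there is a barrier of 37.7 kcal/mol in electronic energy above the minimum at the reactant end of the path at ωB97M-V/def2-TZVP//B3LYP-D3(BJ)/def2-SVP in the gas phase.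

Now I walk through the kinds of energy. Zero-point energy comes in: going from electronic energy to electronic energy with zero-point energy at B3LYP-D3(BJ)/def2-SVP in the gas phase lowers the barrier, counted from the reactant at its lowest located minimum, by 1.9 kcal/mol. Then the thermal terms: going from electronic energy to enthalpy at B3LYP-D3(BJ)/def2-SVP in the gas phase lowers the barrier, counted from the reactant at its lowest located minimum, by 2.1 kcal/mol. With these terms, the result is a barrier of 35.6 kcal/mol in enthalpy above the reactant at its lowest located minimum at ωB97M-V/def2-TZVP//B3LYP-D3(BJ)/def2-SVP in the gas phase.

Free energy is the next kind. In the calculation, going from electronic energy to free energy (low modes after Grimme, 1 atm) at B3LYP-D3(BJ)/def2-SVP in the gas phase lowers the barrier, counted from the reactant at its lowest located minimum, by 1.3 kcal/mol.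

Then the standard state. The standard state of a free energy for dissolved species is a fixed reference concentration of one mole per litre for every species, in place of a reference pressure. At that concentration the saddle point stands at a barrier of 36.6 kcal/mol in free energy (harmonic, 1 M) above the reactant at its lowest located minimum at ωB97M-V/def2-TZVP//B3LYP-D3(BJ)/def2-SVP in the gas phase.

Finally the plain harmonic free energy, where the optimised structures and their frequencies lead to a barrier of 36.6 kcal/mol in free energy (harmonic, 1 atm) above the reactant at its lowest located minimum at ωB97M-V/def2-TZVP//B3LYP-D3(BJ)/def2-SVP in the gas phase.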